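What happens to the chain of labelled atoms in `CC(=O)N[C:6]([CH2:9][O:8][CH:1]=[CH2:7])=[CH2:2]>>CC(=O)N[C:6](=[CH2:9])[CH2:2][CH2:7][CH:1]=[O:8]`, and how high is the barrier of this step?

C7-C2 has to form and O8-C9 has to break. Reading the reactant from one end, C7 is the terminal methylene carbon of a vinyl group, C1 is the vinyl carbon that carries O8, and O8 is the ether oxygen. C9 is the methylene carbon on the other side of that oxygen, C6 is the alkene carbon that bears the nitrogen of the acetamide group, and C2 is the terminal methylene carbon of that alkene. This makes a chain of six heavy atoms joined by five bonds, and O8-C9 is the middle one of the five. The two ends of the chain, C7 and C2, are the atoms that join.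

Both double bonds of the chain change: C7-C1 drops to a single bond and C6-C2 drops to a single bond. In the same step C1-O8 rises to a double bond and C9-C6 rises to a double bond. The product therefore carries an aldehyde at C1, with O8 as its carbonyl oxygen, and C1 is linked through C7 and C2 to C6. C6 now carries C9 as a terminal methylene carbon in a new alkene. The chain has two double bonds on each side of the arrow, but one carbon-carbon double bond of the reactant has become a carbon-oxygen double bond in the product. The acetamide group stays on C6 on both sides, and none of its bonds changes. Neither the reactant nor the product has a ring as drawn. At the transition state the reacting atoms form a ring of six atoms, with a boat shape.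

No structure was relaxed in a solvent: each number there rests on single points at the gas-phase geometries and is set against the gas phase; energies are electronic, at B3LYP-D3(BJ)/def2-SVP, the barrier counted from the minimum at the reactant end of the path; 0.5 kcal/mol or less counts as about the same. The calculation gives this step a barrier of 33.4 kcal/mol in the gas phase. In acetonitrile the conductor-like model lowers the barrier by 2.0 kcal/mol and SMD lowers it by 2.2 kcal/mol. In toluene the conductor-like model lowers the barrier by 1.1 kcal/mol and SMD lowers it by 1.5 kcal/mol. Acetonitrile leaves the barrier 0.9 kcal/mol below where toluene leaves it, both in the conductor-like model. The charges are IAO charges.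

The labelled atoms as drawn are the vinyl carbons C1 and C7, the ether oxygen O8, the methylene carbon C9, the nitrogen-bearing carbon C6 and the terminal alkene carbon C2: C7-C2 forms, O8-C9 breaks, C1-O8 and C9-C6 rise to double bonds, and C7-C1 and C6-C2 drop to single bonds. Signs aside, the labelled atoms bear about as much charge at the transition state as at the reactant end of the path. Take 100 steps computed alike whose labelled atoms bear about as much charge, signs aside, at the transition state: acetonitrile in the conductor-like model lowers the barrier in 48 of them, leaves it about the same in 35 and raises it in 17; this step is among the 48 with the lower barrier; in SMD acetonitrile lowers this step's barrier.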